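`CNC(=O)[C@H]1C[C@@:1]2(C)[N:2]=[N:7][C@@H:9]1[N:8]=[N:3]2>>CNC(=O)[C@H]1C[C:1](C)=[N:2][N:7]=[CH:9]1.[N:8]#[N:3]` `C[C@@H]1C[C@:1]2(C)[N:2]=[N:7][C@H:9]1[N:8]=[N:3]2>>C[C@@H]1C[C:1](C)=[N:2][N:7]=[CH:9]1.[N:8]#[N:3]`

The pair shown is made of two reactions of a single class: each time, from left to right as drawn, a retro-Diels-Alder loss of dinitrogen from the bridged adduct of an azine and an alkene or allene.

The two reactions differ at a single ring carbon: the methylcarbamoyl member carries a methylcarbamoyl group there, the methyl member a methyl group. Each left-hand side is one bridged bicyclic molecule. Its bridgeheads are C1 and C9, and three bridges join them: N2-N7, N3-N8 and a two-carbon bridge made of a methylene carbon and the substituted ring carbon. Each right-hand side holds two molecules: dinitrogen, made of N3 and N8, and a six-membered ring with two adjacent nitrogen atoms. The same bonds change in both reactions. C1-N3 and N8-C9 break, so N3 and N8 have no bond to carbon on the right-hand side. C1-N2 and C9-N7 rise to double bonds. N7-N2 drops to a single bond, and N3-N8 rises to a triple bond. The changed group stands on no atom whose bonds change. On each side of both reactions its ring carbon is bonded directly to C9, and the methylene carbon lies between that ring carbon and C1.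

Only the medium changes; the reaction energies stay electronic and at B3LYP-D3(BJ)/def2-SVP; structures are not part of the comparison: reactants and products are the gas-phase ones in both media; either member's reaction energy is a difference between the separate, relaxed molecules of the two sides: right-hand side less left-hand side; reaction energies are ranked with their signs, the more negative being the lower, and not ranked at 1.0 kcal/mol or less apart. The reaction energies in the gas phase are -33.4 kcal/mol (the methylcarbamoyl member) and -32.2 kcal/mol (the methyl member); the difference comes to 1.2 kcal/mol, and the lower value belongs to the methylcarbamoyl member. In a conductor-like polarizable continuum model of toluene the methylcarbamoyl member shows a reaction energy of -33.8 kcal/mol, the methyl member one of -32.4 kcal/mol; the methylcarbamoyl member's reaction energy is the lower of the two, by 1.4 kcal/mol. The difference, the methyl member's reaction energy less the methylcarbamoyl member's, is what a formal exchange would cost or give: the methyl member's reaction forwards together with the methylcarbamoyl member's backwards. As the medium changes, the methylcarbamoyl member's reaction energy shifts by -0.4 kcal/mol, the methyl member's by -0.2 kcal/mol; that takes the difference from +1.2 kcal/mol to +1.4 kcal/mol: a change of 0.2 kcal/mol. For this class the count runs over 416 pairs, which draw on 385 reactions: signs aside, the median is 1.3 kcal/mol for a reaction energy's shift and 0.2 kcal/mol for a difference's change, and 0.4 kcal/mol bounds the change in eight pairs out of ten; 191 pairs can be ranked in the gas phase, and in the conductor-like model of toluene the ranking is unchanged in 179, reversed in none and lost, as too close, in 12; this pair was itself counted for the class. In the case of one more pair from this class, no correction is applied: the difference in the gas phase is taken over in the conductor-like model of toluene, and eight times out of ten that misses by 0.4 kcal/mol or less; of the 191 ranked pairs the ranking survives in 179; a difference changes by 0.2 kcal/mol in the median, a reaction energy on its own shifts by 1.3 kcal/mol: at least twice as much; agreement between the two settings is counted; the accuracy of the continuum model is a separate matter. This pair: a change of 0.2 kcal/mol in the difference, within the 0.4 kcal/mol that covers eight pairs in ten; the methylcarbamoyl member stays the lower member, in the gas phase and in the conductor-like model of toluene.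

How often such an estimate holds was counted on some computed cases of the class; for further cases it may hold less often.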